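In `C=[C:5](/[N:4]=[CH:7]\N)[NH:2]O>>C=[C:5]=[N:4][C@@H:7](N)[NH:2]O` N2-C7 forms and N2-C5 breaks. A carbon-nitrogen bond forms, a carbon-nitrogen bond breaks, a carbon-nitrogen single bond becomes a double bond and a carbon-nitrogen double bond becomes a single bond: this pattern the step shares with the other members of its class, steps that start from one molecule, all from a public data set, all recomputed alike. The class takes in which changing bonds share an atom and leaves out all else in a structure; in size the members go up to 10 non-hydrogen atoms. The reactant is an open chain of seven non-hydrogen atoms, with C5 at its centre. C5 has three neighbours: a terminal methylene group joined by a double bond, N4, and N2. N2 carries one hydrogen and a hydroxyl group and is joined to C5 by a single bond. N4 bears no hydrogen and stands between C5 and C7, with a single bond to C5 and a double bond to C7. C7 carries one hydrogen and an amino group. In the step N2 passes from C5 to C7, the two carbons on either side of N4. At the saddle point the reacting atoms N2, C5, N4 and C7 form a ring of four atoms. C7-N4 drops to a single bond and C5-N4 rises to a double bond. In the product C5 stands between two double bonds, one to the methylene carbon and one to N4, and C7 is a stereocentre bearing hydrogen, the amino group, N2 and N4. On geometries from B3LYP-D3(BJ)/def2-SVP throughout: electronic energies in the gas phase, with barriers from the minimum at the reactant end of the path. -4.1 kcal/mol: by so much this step's barrier moves from B3LYP-D3(BJ)/def2-SVP, 51.8 kcal/mol, to ωB97M-V/def2-TZVP, 47.7 kcal/mol. The 116 steps of its class computed alike show -1.3 kcal/mol in the median for that change, eight of ten between -3.4 kcal/mol and +0.4 kcal/mol: this step lies under the lower end of that span. Here the allowance outweighs the class's median move, -1.3 kcal/mol; what carries over to a next step computed alike is the barrier at B3LYP-D3(BJ)/def2-SVP plus the class's median, with an allowance of 2.1 kcal/mol, as an estimate of the barrier at ωB97M-V/def2-TZVP: in the class itself that held for eight of ten or more of the steps. Left as it stands, this step's 51.8 kcal/mol at B3LYP-D3(BJ)/def2-SVP lies 4.1 kcal/mol from its barrier at ωB97M-V/def2-TZVP; the sum with the median, 50.5 kcal/mol, is 2.8 kcal/mol off, outside the allowance. This step belongs to the 116 steps counted.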